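A first thought on seeing the structures starts from the drawing itself, `C[Se@@:1](=[O:6])[C:8]1([CH2:7]C#N)CCC1>>C[Se:1][OH:6].N#C[CH:7]=[C:8]1CCC1`. The step drawn here, read from left to right, is a selenoxide syn elimination. On the left, Se1 carries a methyl group and the doubly bonded oxygen O6, and it is bonded to C8, a carbon of a four-membered ring. C8 also bears C7, which carries the cyano group and the hydrogen H7. On the right, Se1 keeps its methyl group and bears O6, and O6 now carries the former H7. The second product has the cyano group on C7 and a C7-C8 double bond, with C8 in the four-membered ring. In the drawing, H7-O6 forms while H7-C7 and C8-Se1 break, C7-C8 rises to a double bond and Se1-O6 drops to a single bond.

The forecaster pictured O6 pulling H7 off C7 within a ring of five atoms. The forecaster reasoned that O6 would be strongly basic. The cyano group on C7 should stabilize the negative charge building at that carbon, and it should end up conjugated with the new double bond. The forecaster concluded that both effects would make the proton transfer easier. C8 would have to become planar at the edge of a four-membered ring. The forecaster judged that this cost would be outweighed by the gain from the new H7-O6 bond. A barrier somewhat below that of an unactivated selenoxide was therefore expected. At the saddle point H7 should stand between C7 and O6, slightly closer to O6. The forecaster inferred that the transition state would sit in the middle of the path.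

The search on the energy surface ends at a saddle point with a single imaginary frequency of 1337i cm-1, and the path has a single stage. The bond that loses H7 comes first, starting from H7-C7 measuring 1.11 Å at the reactant end of the path and reaching H7-C7 measuring 1.38 Å at the transition state. The forecast of 1.35 Å for H7-C7 is 0.03 Å shorter than the calculated value and counts as a hit. On the receiving side, the saddle point has H7-O6 measuring 1.24 Å, and the path ends with H7-O6 measuring 0.97 Å at the product end of the path. The blind forecast of 1.25 Å for H7-O6 at the transition state is 0.01 Å longer than the calculated value and counts as a hit. The bond to selenium starts from C8-Se1 measuring 2.03 Å at the reactant end of the path and reaches C8-Se1 measuring 2.31 Å at the transition state. The motion across the saddle point is the next question. H7-C7 makes up 51% of the stretching of the three forming and breaking bonds in the imaginary mode, and H7-O6 makes up 49% of the stretching of the three forming and breaking bonds in the imaginary mode. C8-Se1 makes up 0% of the stretching of the three forming and breaking bonds in the imaginary mode.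

To describe the electronic side of the saddle point, charges are IAO charges and bond orders are Wiberg bond orders in the IAO basis, at B3LYP-D3(BJ)/def2-SVP. The structure carries an H7-O6 bond order of 0.44 at the transition state, an H7-C7 bond order of 0.44 and a C8-Se1 bond order of 0.56. Beside these stand a C7-C8 bond order of 1.19 and an Se1-O6 bond order of 1.07. The bond order of C8-Se1 at the transition state, 0.56, is larger than that of H7-C7, 0.44. On the selenium atom, Se1 with a charge of 1.06 e at the reactant end of the path stands beside Se1 with a charge of 0.80 e at the transition state. On the oxygen atom, O6 with a charge of -0.87 e at the reactant end of the path stands beside O6 with a charge of -0.71 e at the transition state. How far has each bond come? H7-O6 has made 51% of its change in bond order, and H7-C7 has made 51% of its change in bond order. C8-Se1 has made 30% of its change in bond order. H7-O6 is further along than C8-Se1 at the transition state. The step has a synchronicity of 0.84 at the transition state, and the three forming and breaking bonds have made 44% of their change in bond order on average at the transition state. The blind forecast that the transition state would be central holds: the saddle point is central.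

The energy of the step is the remaining question. The level is ωB97X-D/def2-TZVP//B3LYP-D3(BJ)/def2-SVP in the gas phase, the energies are given in electronic energy and a barrier is counted from the minimum at the reactant end of the path, unless something else is named. The overall step comes out with a -4.9 kcal/mol reaction energy at ωB97X-D/def2-TZVP//B3LYP-D3(BJ)/def2-SVP in the gas phase, in electronic energy, between the minima at the two ends of the path. With a continuum around the molecule, the barrier, counted from the minimum at the reactant end of the path, moves by 0.1 kcal/mol on the way from the gas phase into the SMD (solvation model based on density) continuum model of acetonitrile, at B3LYP-D3(BJ)/def2-SVP, in electronic energy: the two values count as about the same. With toluene in its place, the barrier, counted from the minimum at the reactant end of the path, moves by 0.0 kcal/mol on the way from the gas phase into the SMD (solvation model based on density) continuum model of toluene, at B3LYP-D3(BJ)/def2-SVP, in electronic energy: the two values count as about the same. For the height of the barrier itself, level after level on the same structures (the saddle point and the minima on both sides, from B3LYP-D3(BJ)/def2-SVP), the barrier in electronic energy above the minimum at the reactant end of the path in the gas phase reads 13.0 kcal/mol at B3LYP-D3(BJ)/def2-SVP, 15.9 kcal/mol at B3LYP-D3(BJ)/def2-TZVP, 15.8 kcal/mol at PBE0-D3(BJ)/def2-TZVP, 19.2 kcal/mol at ωB97M-V/def2-TZVP and 19.7 kcal/mol at ωB97X-D/def2-TZVP. The blind forecast of 16.0 kcal/mol for the barrier in electronic energy above the minimum at the reactant end of the path at ωB97X-D/def2-TZVP//B3LYP-D3(BJ)/def2-SVP in the gas phase lies 3.7 kcal/mol under the calculated value.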